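Start with what sits on the reacting atoms, which you can read straight off the drawing: `CO[C:1]([CH:3]=[CH2:7])=[CH2:6].c1ccc([CH:9]=[S:4])cc1>>CO[C:1]1=[CH:3][CH2:7][C@@H:9](c2ccccc2)[S:4][CH2:6]1`. As drawn, from left to right, this step is a hetero-Diels-Alder reaction of a diene with a thiocarbonyl compound. What does the diene carry? You find a methoxy group on C1, an inner carbon bonded to the methylene end C6. The other inner carbon, C3, bears one hydrogen and is bonded to the methylene end C7. And the partner? Its C9 bears a phenyl group and one hydrogen, and it is double-bonded to the sulfur atom S4. Which bonds change? Two bonds form, C7-C9 and C6-S4. C1-C6 drops to a single bond, as do C3-C7 and C9-S4, and C3-C1 rises to a double bond. What is new in the product? You now have a six-membered ring holding one sulfur atom, with the methoxy group on the ring's double bond at C1. C9 is a stereocentre, bearing the phenyl group and one hydrogen. On geometries from B3LYP-D3(BJ)/def2-SVP throughout: electronic energies in the gas phase, with barriers from the separated molecules. This step's barrier reads 5.8 kcal/mol at B3LYP-D3(BJ)/def2-SVP and 11.7 kcal/mol at ωB97M-V/def2-TZVP, a move by +5.9 kcal/mol. Its class, 148 steps computed alike, has a median of +6.1 kcal/mol for that change, with eight of ten from +3.9 kcal/mol to +7.2 kcal/mol: this step lies inside that span. For a next step of this class computed alike: add the class's median to the barrier at B3LYP-D3(BJ)/def2-SVP and allow for 2.2 kcal/mol: in eight of ten or more of these steps the sum lay that near the barrier at ωB97M-V/def2-TZVP. With nothing added this step's barrier at B3LYP-D3(BJ)/def2-SVP lies 5.9 kcal/mol from the one at ωB97M-V/def2-TZVP; the class's median brings it to 11.9 kcal/mol, which is 0.2 kcal/mol off: within the allowance. This step is one of the 148 steps counted.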